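On seeing `C[C:10](C#N)=[CH2:1].O=[N+]([O-])c1ccc([C:9](=[O:3])[O:8][OH:6])cc1>>C[C@@:10]1(C#N)[CH2:1][O:6]1.O=[N+]([O-])c1ccc([C:9]([OH:3])=[O:8])cc1` the forecaster thought of O6 going over to C1 and C10 at once, with O6-O8 breaking and H6 moving across to O3.

As drawn, from left to right, this step is an epoxidation of an alkene by a peracid (the Prilezhaev reaction).

Partner A is `[CH2:1]=[C:10](C)C#N`, which bears C1 and C10, and partner B is `[O:3]=[C:9]([O:8][OH:6])c1ccc([N+](=O)[O-])cc1`, which bears H6, O3, O6, O8 and C9.

What can be read off the drawing? In partner B, O6 carries H6 and is joined to O8, and O8 sits on C9, which also bears O3 as its carbonyl oxygen. In partner A, C1 is the methylene end of the double bond, and C10 carries the methyl and cyano groups. C1-O6, C10-O6 and H6-O3 form, while O6-H6 and O6-O8 break. C1-C10 drops to a single bond, O8-C9 rises to a double bond and C9-O3 drops to a single bond.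

How high should the barrier be? The forecaster reasoned that the transferred oxygen would be electrophilic, so that the cyano group should draw density from the double bond and raise the barrier. It expected the single methyl group on C10 to give back only a little. The nitro group on the ring should make the peracid more electrophilic and lower the barrier somewhat. The forecaster concluded that the deactivated alkene and the activated peracid would give a climb clearly above that of a plain alkene, and it fixed on one figure counted from the complex of the two partners.

What should the transition state look like? The forecaster expected O6-O8 to be stretched but unbroken, and it expected H6 to sit essentially on O6 with a definite distance to O3. The forecaster reasoned that long carbon-oxygen bonds and an alkene hardly pyramidalized would make the transition state central.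

What does the saddle point hold? The optimised structure has a single imaginary frequency of 484i cm-1. In that mode, C1-O6 makes up 45% of the stretching of the several forming and breaking bonds in the imaginary mode, and O6-O8 makes up 31% of the stretching of the several forming and breaking bonds in the imaginary mode.

How long is the peroxide link? The path takes O6-O8 from an O6-O8 distance of 1.42 Å at the reactant end of the path to an O6-O8 distance of 1.82 Å at the transition state. The forecast of 1.85 Å for O6-O8 came out 0.03 Å too long, which counts as a hit.

And the proton? The saddle point places H6 with an O6-H6 distance of 1.01 Å and an H6-O3 distance of 1.61 Å. The forecast of 1.55 Å for H6-O3 came out 0.06 Å too short, which counts as a hit.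

What of the two carbons and O6? C10-O6 at the transition state, 2.25 Å, is longer than C1-O6, 1.90 Å. The finished ring has a C1-O6 distance of 1.43 Å at the product end of the path and a C10-O6 distance of 1.44 Å.

How far has each bond come? Bond orders are Wiberg bond orders in the IAO basis and charges are IAO charges, at B3LYP-D3(BJ)/def2-SVP. The bond order of C1-O6 at the transition state, 0.41, is larger than that of C10-O6, 0.22, and the bond order of O6-O8 at the transition state, 0.52, is smaller than that of O6-H6, 0.71. The bonds of the skeleton show a bond order of 1.43 for C1-C10 at the transition state, a bond order of 1.30 for O8-C9 and a bond order of 1.56 for C9-O3. O6-O8 has made 47% of its change in bond order, and C1-O6 has made 44% of its change in bond order. C10-O6 has made 24% of its change in bond order. H6-O3 has made 13% of its change in bond order. On average the several forming and breaking bonds stand at 28% of their change in bond order. As to the look of the transition state, the blind forecast that the transition state would be central does not hold: this is an early transition state.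

Where does the charge go? Partner A has given up 0.28 e of charge at the transition state, and partner B has taken up 0.28 e of charge at the transition state. Within partner B the calculation shows O8 with a charge of -0.14 e at the reactant end of the path and O8 with a charge of -0.32 e at the transition state.

Now the energies. Unless something else is named, barriers are counted from the complex of the two partners and given in electronic energy with zero-point energy, in the gas phase, at ωB97M-V/def2-TZVP//B3LYP-D3(BJ)/def2-SVP. What does reaching the saddle point cost the two partners? The electronic distortion energy of partner B at B3LYP-D3(BJ)/def2-SVP in the gas phase, 26.0 kcal/mol, is larger than that of partner A, 2.2 kcal/mol. Set against this stands an electronic interaction energy of -14.2 kcal/mol between the two distorted partners at the transition state at B3LYP-D3(BJ)/def2-SVP in the gas phase. For the whole step the calculation holds a -50.3 kcal/mol reaction energy at ωB97M-V/def2-TZVP//B3LYP-D3(BJ)/def2-SVP in the gas phase, in electronic energy with zero-point energy, between the minima at the two ends of the path.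

How high is the barrier? The barrier in electronic energy with zero-point energy above the complex of the two partners in the gas phase, always with the saddle point and the minima on both sides as optimised at B3LYP-D3(BJ)/def2-SVP, comes to 21.2 kcal/mol at B3LYP-D3(BJ)/def2-SVP, 20.4 kcal/mol at B3LYP-D3(BJ)/def2-TZVP, 23.7 kcal/mol at PBE0-D3(BJ)/def2-SVP, 23.1 kcal/mol at PBE0-D3(BJ)/def2-TZVP and 31.3 kcal/mol at ωB97M-V/def2-TZVP. The blind forecast of 20.0 kcal/mol for the barrier in electronic energy with zero-point energy above the complex of the two partners at ωB97M-V/def2-TZVP//B3LYP-D3(BJ)/def2-SVP in the gas phase came out 11.3 kcal/mol too low.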